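`C=C/[CH:7]=[N+:4](/C)[O-:6].c1coc(C[C:1]#[CH:9])n1>>C=C[C@H:7]1[N:4](C)[O:6][C:1](Cc2ncco2)=[CH:9]1`

`C=C/[CH:7]=[N+:4](/C)[O-:6].FC(F)(F)OC[C:1]#[CH:9]>>C=C[C@@H:7]1[N:4](C)[O:6][C:1](COC(F)(F)F)=[CH:9]1`

As drawn, from left to right, either reaction is a 1,3-dipolar cycloaddition of a nitrone to an alkyne.

The same nitrone enters the oxazol-2-yl member and the trifluoromethoxy member: C7 carries a vinyl group and a hydrogen and is doubly bonded to N4, which bears a formal positive charge and a methyl group, and N4 is singly bonded to O6, which bears a formal negative charge. The alkyne in each member is terminal, with a hydrogen on C9 and a methylene carbon on C1. In both reactions two bonds form, C7-C9 and O6-C1, and no bond breaks as drawn. C7-N4 drops to a single bond, and C9-C1 goes from a triple bond to a double bond. The one group that is changed stands on the methylene carbon: in the oxazol-2-yl member it is a five-membered oxazole ring, attached through the carbon between its oxygen and its nitrogen; in the trifluoromethoxy member it is an oxygen carrying a trifluoromethyl group. This group sits on no reacting atom; the methylene carbon stands between it and C1, an atom that gains a bond. Each product is a neutral five-membered ring of C7, N4, O6, C1 and C9, with a double bond between C9 and C1, the methyl group on N4, the vinyl group on C7, and the methylene carbon with its group on C1.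

Either member's barrier starts from the separated molecules; electronic energy and the level B3LYP-D3(BJ)/def2-SVP apply to every barrier here; which barrier is the lower is said only for gaps over 1.0 kcal/mol; the energies in both media rest on the geometries optimised in the gas phase. For the oxazol-2-yl member the barrier in the gas phase is 9.5 kcal/mol, for the trifluoromethoxy member it is 7.4 kcal/mol; the gap is 2.1 kcal/mol, and the lower barrier is the trifluoromethoxy member's. The barriers in a conductor-like polarizable continuum model of acetonitrile are 13.6 kcal/mol for the oxazol-2-yl member and 11.8 kcal/mol for the trifluoromethoxy member; the gap is 1.8 kcal/mol, and the lower barrier is the trifluoromethoxy member's. The barriers move by +4.1 kcal/mol for the oxazol-2-yl member and by +4.4 kcal/mol for the trifluoromethoxy member between the gas phase and the conductor-like model of acetonitrile; the gap between the two, counted as the trifluoromethoxy member's barrier less the oxazol-2-yl member's, changes from -2.1 kcal/mol to -1.8 kcal/mol, by 0.3 kcal/mol. Among 438 counted pairs that 420 reactions of the class form, a single barrier moves by a median of 4.0 kcal/mol, the gap of a pair by a median of 0.4 kcal/mol, signs left aside; eight of ten gaps stay within 0.9 kcal/mol; 285 of the pairs have a gap that is called in the gas phase: in the conductor-like model of acetonitrile the order is kept in 244 of these, turned round in 2 and too close to call in 39; this pair is one of those counted. Should a further pair of this class come up, the gap in the conductor-like model of acetonitrile is usually found within 0.9 kcal/mol of the gap in the gas phase; a single barrier is another matter: its median move, 4.0 kcal/mol, is at least twice the gap's, 0.4 kcal/mol; none of these numbers says how accurate the continuum model is. Worked on this pair: a move of 0.3 kcal/mol, within the allowance of 0.9 kcal/mol; the pair's order holds: the trifluoromethoxy member has the lower barrier in the gas phase and in the conductor-like model of acetonitrile.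

How often such an estimate holds was counted on some computed cases of the class; for further cases it may hold less often.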